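As drawn, the reacting atoms of `C/[CH:1]=[C:3](\N)[CH:2]=O>>C[CH:1]1[C:2](=O)[CH:3]1N` carry a methyl group and one hydrogen on C1, an amino group on C3, and a carbonyl oxygen and H2 on C2.

The class of this step gathers steps that start from one molecule, drawn from a public data set and recomputed at one level, in each of which, as here, a carbon-carbon bond forms, a carbon-hydrogen bond forms, a carbon-hydrogen bond breaks and a carbon-carbon double bond becomes a single bond. The sorting looks at the changing bonds and at which of them share an atom, at nothing beyond in the molecule; the members hold up to 9 non-hydrogen atoms.

The reactant is an open-chain unsaturated aldehyde with four carbons in its chain. C1 and C3 are the two ends of its carbon-carbon double bond, and C3 is also bonded to C2, the aldehyde carbon. The amino group stands on the alkene carbon next to the carbonyl group, and the methyl group stands on the other alkene carbon. H2 is the aldehyde hydrogen, and it changes its partner: the C2-H2 bond breaks and the C3-H2 bond forms, between two neighbouring carbons. A new bond, C2-C1, joins the aldehyde carbon to the other end of the double bond, and C3-C1 drops to a single bond. At the saddle point the reacting atoms form a ring of four atoms. The product is a cyclopropanone: C1, C2 and C3 now make up a three-membered ring, in which C2 is a carbonyl carbon with no hydrogen, C3 bears the amino group and the former H2, and C1 bears the methyl group and one hydrogen.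

B3LYP-D3(BJ)/def2-SVP for energies, geometries and harmonic frequencies alike, an ideal gas at 298.15 K and 1 atm; in this class one molecule passes through the saddle point, and barriers count from the minimum at the reactant end of the path. Three terms lead from the electronic barrier to the free energy of activation: zero-point energy, thermal enthalpy, and minus the temperature times the entropy, each as a change. In electronic energy the barrier is 80.4 kcal/mol, in free energy 78.9 kcal/mol: this step's correction comes to -1.5 kcal/mol. Counted over 53 of the class's steps, the correction has a median of -3.0 kcal/mol; the middle four fifths reach from -4.1 kcal/mol to -1.1 kcal/mol; the step told here lies inside that range. For a further step of the class: its electronic barrier less 3.0 kcal/mol, margin 1.9 kcal/mol: enough in at least four of five counted steps. Here: 80.4 kcal/mol less 3.0 kcal/mol leaves 77.4 kcal/mol, against 78.9 kcal/mol computed: 1.5 kcal/mol apart, inside the margin.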